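Start with what the forecaster could see: the two structures, the bonds that change, the level and the medium. What it could not see was any number of the calculation. You are in the same seat for the moment, so look at the step as drawn: `COC[C:3](=[CH2:6])[CH2:1][O:2][C:8](SC)=[S:4]>>COC[C:3]([CH2:6][S:4][C:8](SC)=[O:2])=[CH2:1]`.

The step drawn here, read from left to right, is a concerted [3,3] rearrangement of an O-allylic thiono compound to the S-allylic thiolo compound.

What can you read off the drawing? C1 carries O2, and O2 is joined to C8. C8 carries the methylthio group and has a double bond to S4. C3 carries the methoxymethyl group and has a double bond to the methylene end C6. Now walk along the chain: S4, C8, O2, C1, C3, C6. That is six atoms, and the new bond joins the two ends. S4-C6 forms and O2-C1 breaks. C3-C6 drops to a single bond while C1-C3 rises to a double bond. On the other side of the chain, S4-C8 drops to a single bond and C8-O2 rises to a double bond.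

What would you conclude from that alone? The forecaster reasoned that swapping a carbon-sulfur double bond for a carbon-oxygen double bond would give a strong driving force. It reasoned that so strong a drive should place the transition state early on the path. O2-C1 should then be stretched only moderately at the saddle point. The forecaster argued that large, polarizable sulfur would start to overlap with C6 from far away. S4-C6 should therefore still be long at the saddle point, well beyond a normal single bond. And the height? The forecaster thought the rearrangement would run on modest heating. It reasoned that the methoxymethyl group on C3 would lower the barrier slightly. With that it guessed a barrier height.

Now to the calculation, whose energies share one convention: barriers are counted from the reactant at its lowest located minimum; unless something else is named they are given in electronic energy, in the gas phase, at ωB97M-V/def2-TZVP//B3LYP-D3(BJ)/def2-SVP. Comparing the two sides, the calculation arrives at a -15.0 kcal/mol reaction energy in electronic energy between the separate, relaxed molecules of the two sides at ωB97M-V/def2-TZVP//B3LYP-D3(BJ)/def2-SVP in the gas phase. How high is the climb between them? The path crests at a 30.1 kcal/mol barrier in electronic energy above the reactant at its lowest located minimum at ωB97M-V/def2-TZVP//B3LYP-D3(BJ)/def2-SVP in the gas phase. The blind forecast of 26.0 kcal/mol for the barrier in electronic energy above the reactant at its lowest located minimum at ωB97M-V/def2-TZVP//B3LYP-D3(BJ)/def2-SVP in the gas phase was 4.1 kcal/mol too low.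

What does the top of the climb look like? The saddle point carries a single imaginary frequency of 369i cm-1. O2-C1 makes up 73% of the stretching of the two forming and breaking bonds in the imaginary mode. The bond that breaks enters with an O2-C1 distance of 1.44 Å at the reactant end of the path, and the saddle point has an O2-C1 distance of 1.94 Å at the transition state. The forecast of 1.95 Å for O2-C1 was 0.01 Å too long, which counts as a hit. Across the ring, the new bond ends the path with an S4-C6 distance of 1.85 Å at the product end of the path, and the saddle point has an S4-C6 distance of 2.60 Å at the transition state. The forecast of 2.55 Å for S4-C6 was 0.05 Å too short, which counts as a hit.

Next, the bonding: bond orders are Wiberg bond orders in the IAO basis and charges are IAO charges, at B3LYP-D3(BJ)/def2-SVP. Where do the two key bonds stand at the top? You find a bond order of 0.29 for S4-C6 at the transition state and a bond order of 0.39 for O2-C1. Along the chain you also find a bond order of 1.43 for C8-O2 and a bond order of 1.34 for C1-C3. The remaining bonds of the ring have a bond order of 1.37 for S4-C8 and a bond order of 1.54 for C3-C6. S4-C6 has covered 30% of the way to its product bond order, and O2-C1 has covered 56% of the way to its product bond order. At the transition state, S4-C6 is less advanced than O2-C1. Along the path the bonds change in one stage, with a synchronicity of 0.70 at the transition state. On average the two forming and breaking bonds stand at 43% of their change in bond order at the transition state. The blind forecast that the transition state would be early does not hold: this is a central transition state.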